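Bonds to account for in `O=[C:2]=[CH:7]F.Fc1cc(F)cc([CH:8]=[O:3])c1>>O=[C:2]1[C@@H:7](F)[C@H:8](c2cc(F)cc(F)c2)[O:3]1`: C7-C8 and C2-O3 are the two that form, while C7-C2 and C8-O3 each drop to a single bond. No bond in this step breaks outright: each of the two old double bonds keeps a single bond between its atoms.

As drawn, from left to right, this step is a [2+2] cycloaddition of a ketene with a carbonyl compound to a beta-lactone.

Now the pieces, atom by atom. The left molecule, `O=[C:2]=[CH:7]F`, is fluoroketene. An unlabelled oxygen is double bonded to C2, and C2 is double bonded to C7. Those two are the sole neighbours of C2, which carries no substituent of its own. C7 carries one fluorine and one hydrogen, so a fluorine sits directly on a reacting atom.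

The right molecule, `Fc1cc(F)cc([CH:8]=[O:3])c1`, is an aldehyde. C8 is double bonded to O3 and carries one hydrogen and an aromatic ring. That ring is a benzene ring with two fluorines, both meta to the ring carbon joined to C8. The two ortho positions carry hydrogen, and the ring is symmetric as drawn. O3 carries nothing besides C8.

The product, `O=[C:2]1[C@@H:7](F)[C@H:8](c2cc(F)cc(F)c2)[O:3]1`, has a four-membered ring holding three carbons and one oxygen. Walking round it from the carbonyl carbon gives C2, C7, C8, O3 and back to C2. Now the tally at each reacting atom. C2 is bonded to C7 and O3 and keeps the unlabelled oxygen as its carbonyl oxygen, and that carbon-oxygen double bond is drawn the same on both sides. C7 is bonded to C2 and C8 and still holds its fluorine and hydrogen. C8 is bonded to C7 and O3 and still holds its hydrogen and the difluorophenyl group. O3 is now the ring oxygen, bonded to C8 and C2.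

So the fluorine-bearing carbon and the aryl-bearing carbon end up as ring neighbours. Each of C7 and C8 has four different groups in the product, which is drawn as one stereoisomer.

At B3LYP-D3(BJ)/def2-SVP in the gas phase: electronic energies, counted from the complex of the two partners; a bond's progress is the share made of its change in Wiberg bond order between the path's two ends. 13.5 kcal/mol up to the saddle point, -32.3 kcal/mol from end to end of the path. The saddle point has C7-C8 at 2.57 Å (bond order 0.18) and C2-O3 at 1.76 Å (bond order 0.44). On the mean the two forming bonds have come 29% of their way at the saddle point; the 342 steps of its class computed alike show a median of 34%, eight of ten between 29% and 41%: this step lies at the lower edge of that span, within a point of its end. Of these steps the half with a reaction energy of -30.7 kcal/mol or under has its saddle points at a median of 32%, the other half at 36%: 4 points apart, the more downhill half the less far along, but step by step the tie is weak (a correlation of +0.33 between reaction energy and progress; under +0.50): in this class the two halves do not part clearly; this step is of the more downhill half. Its class beside two others computed alike, in the order of their median reaction energies; each gives that median and the median of how far the bonds have come at the saddle points: a diimide reduction of an alkene, 222 steps: -71.4 kcal/mol, 21%; this step's class, 342 steps: -30.7 kcal/mol, 34%; a [2+2] cycloreversion of a beta-lactone to a ketene and a carbonyl compound, 143 steps: +25.4 kcal/mol, 62%. On a next step of this step's class allow for 7 points to either side of the class's median: eight of ten or more of its steps lie within that.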